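Start with the drawing of `C[O:9][C:7](C)(C)[CH:5](N)[C:4]#N`. C7 carries two methyl groups and, through O9, a methoxy group. The carbon next door, C5, carries an amino group and the cyano group, whose carbon is C4. The products are `C[C:7](C)=[CH:5]N` and `C[O:9][C:4]#N`, and the labels show what has to happen. The C7-O9 bond breaks and the C5-C4 bond breaks. The new O9-C4 bond forms, so the methoxy group ends up on the cyano carbon. C7-C5 rises to a double bond, which leaves the amino group on an alkene carbon.

At the saddle point of this step, O9, C7, C5 and C4 form a ring of four atoms. That saddle point and the minima on both sides were optimised at B3LYP-D3(BJ)/def2-SVP, and every other level is a single point on those structures. A chemist who meets a barrier in a paper wants to know two things. How high is it at the level of the optimisation? And how far does the number differ at other levels?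

Energies are given in electronic energy at B3LYP-D3(BJ)/def2-SVP in the gas phase, unless something else is named, and a barrier is counted from the minimum at the reactant end of the path. The calculation gives a 62.7 kcal/mol barrier in electronic energy above the minimum at the reactant end of the path at B3LYP-D3(BJ)/def2-SVP in the gas phase. The step carries a 17.4 kcal/mol reaction energy in electronic energy between the minima at the two ends of the path at B3LYP-D3(BJ)/def2-SVP in the gas phase. What part does the dispersion term play in that barrier? At B3LYP-D3(BJ)/def2-SVP, in electronic energy, the D3(BJ) dispersion term moves the barrier, counted from the minimum at the reactant end of the path, by 0.5 kcal/mol, which counts as about the same. Taking that term away leaves a 62.2 kcal/mol barrier in electronic energy above the minimum at the reactant end of the path at B3LYP/def2-SVP//B3LYP-D3(BJ)/def2-SVP in the gas phase. The step there carries a 15.1 kcal/mol reaction energy in electronic energy between the minima at the two ends of the path at B3LYP/def2-SVP//B3LYP-D3(BJ)/def2-SVP in the gas phase.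

Two further levels remain, and they share a basis set. The first of these single points yields a 72.3 kcal/mol barrier in electronic energy above the minimum at the reactant end of the path at M06-2X/def2-TZVP//B3LYP-D3(BJ)/def2-SVP in the gas phase. For the step as a whole it yields a 21.1 kcal/mol reaction energy in electronic energy between the minima at the two ends of the path at M06-2X/def2-TZVP//B3LYP-D3(BJ)/def2-SVP in the gas phase. How far is that barrier from the one at the level of the optimisation? In electronic energy in the gas phase, the change from B3LYP-D3(BJ)/def2-SVP to M06-2X/def2-TZVP//B3LYP-D3(BJ)/def2-SVP raises the barrier, counted from the minimum at the reactant end of the path, by 9.6 kcal/mol.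

The second single point yields a 69.3 kcal/mol barrier in electronic energy above the minimum at the reactant end of the path at ωB97M-V/def2-TZVP//B3LYP-D3(BJ)/def2-SVP in the gas phase. For the step as a whole it yields a 22.3 kcal/mol reaction energy in electronic energy between the minima at the two ends of the path at ωB97M-V/def2-TZVP//B3LYP-D3(BJ)/def2-SVP in the gas phase. And the distance from the level of the optimisation? In electronic energy in the gas phase, the change from B3LYP-D3(BJ)/def2-SVP to ωB97M-V/def2-TZVP//B3LYP-D3(BJ)/def2-SVP raises the barrier, counted from the minimum at the reactant end of the path, by 6.7 kcal/mol.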